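`C[N:1]([C:7](c1cccnc1)=[O:8])[SiH:4](C)C`

N1 carries a methyl group and a dimethylsilyl group, whose silicon, Si4, also bears one hydrogen, and N1 is joined to the carbonyl carbon C7, which holds O8 and a pyridine ring: `C[N:1]([C:7](c1cccnc1)=[O:8])[SiH:4](C)C>>C/[N:1]=[C:7](\c1cccnc1)[O:8][SiH:4](C)C`. The step drawn here, read from left to right, is a 1,3-shift of a silyl group from nitrogen to oxygen. The left-hand molecule is an amide, and its pyridine ring is joined to C7 through the ring carbon separated from the ring nitrogen by one carbon. The right-hand molecule is a silyl imidate, in which O8 links C7 to Si4. Si4-O8 is the new bond on the product side, and Si4-N1 is lost. N1-C7 rises to a double bond, and C7-O8 drops to a single bond. N1 has three bonded neighbours on the left, namely Si4, C7 and the methyl carbon, and two on the right. O8 has one bonded neighbour on the left, C7, and two on the right. As drawn, the double bond N1-C7 has the methyl group of N1 on the same side as the pyridine ring and opposite O8. The geometries come from B3LYP-D3(BJ)/def2-SVP and stay the same at both levels; reaction energies are differences between the reactant and the product, each at its lowest located minimum; all energies are electronic energies in the gas phase. This step's reaction energy is 2.0 kcal/mol at B3LYP/def2-SVP and 3.3 kcal/mol at B3LYP-D3(BJ)/def2-SVP; the shift is +1.3 kcal/mol. In this class, with 198 steps counted, the median shift is +1.9 kcal/mol and eight of ten fall between +1.0 kcal/mol and +3.6 kcal/mol; among those counted, this step lies inside that span. For a further step in this class, add 1.9 kcal/mol to its reaction energy at B3LYP/def2-SVP to estimate the one at B3LYP-D3(BJ)/def2-SVP, usually to within 1.7 kcal/mol, that span's farthest reach from its median; such a margin covers the move from one level to the other and says nothing of the error left at the second. For this step the rule yields 2.0 kcal/mol plus 1.9 kcal/mol, that is 3.9 kcal/mol, against 3.3 kcal/mol at B3LYP-D3(BJ)/def2-SVP; the difference, 0.6 kcal/mol, is inside the margin.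

How often such an estimate holds was counted on some computed cases of the class; for further cases it may hold less often.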